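`CCOC(=O)[C@H:5]1[CH:2]=[N:4][CH2:8]1>>CCOC(=O)/[CH:5]=[CH:2]\[N:4]=[CH2:8]`

`CC[C@H:5]1[CH:2]=[N:4][CH2:8]1>>CC/[CH:5]=[CH:2]\[N:4]=[CH2:8]`

As drawn, from left to right, either reaction is a four-electron ring opening of a 1-azetine.

The single change between the two structures is the group on C5: the ethoxycarbonyl member carries an ethoxycarbonyl group there, and the ethyl member carries an ethyl group. Each starting molecule is a four-membered ring of three carbons and one nitrogen, with a carbon-nitrogen double bond inside the ring. Going round the ring, C5 is joined to C2, C2 is double-bonded to N4, N4 is joined to the methylene carbon C8, and C8 is joined back to C5. In both reactions the ring opens as C5-C8 breaks, and no bond forms between atoms that were unconnected. C5-C2 rises to a double bond, N4-C8 rises to a double bond, and C2-N4 drops to a single bond. The changed group therefore sits directly on an atom that gives up a ring bond. Each product is an open chain running C5, C2, N4, C8, with a terminal methylene at C8 and the changed group drawn cis to N4.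

No lower barrier is named where the two lie within 1.0 kcal/mol; every barrier below is an electronic energy at B3LYP-D3(BJ)/def2-SVP; both media are asked on one set of geometries, optimised in the gas phase; both members' barriers are counted from the reactant at its lowest located minimum.

In the gas phase the barrier is 31.6 kcal/mol for the ethoxycarbonyl member and 37.9 kcal/mol for the ethyl member; the ethoxycarbonyl member's is the lower by 6.3 kcal/mol.

The ethoxycarbonyl member comes to a barrier of 31.1 kcal/mol in a conductor-like polarizable continuum model of acetonitrile, the ethyl member to one of 38.5 kcal/mol: the two lie 7.4 kcal/mol apart, and the ethoxycarbonyl member has the lower barrier.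

From the gas phase to the conductor-like model of acetonitrile the ethoxycarbonyl member's barrier moves by -0.5 kcal/mol and the ethyl member's by +0.6 kcal/mol; the gap, the ethyl member's barrier less the ethoxycarbonyl member's, goes from +6.3 kcal/mol to +7.4 kcal/mol: a move of 1.1 kcal/mol.

With 399 pairs of 336 reactions of this class counted, a barrier's move has a median size of 0.4 kcal/mol, a gap's move one of 0.4 kcal/mol, and eight of ten gaps move by no more than 0.9 kcal/mol; counted over the 266 pairs whose gap is called in the gas phase: the same order in the conductor-like model of acetonitrile in 248, the other order in none, too close to call in 18; this pair is one of those counted.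

Should a further pair of this class come up, take the gap in the gas phase as the estimate of the gap in the conductor-like model of acetonitrile, usually to within 0.9 kcal/mol; a barrier by itself moves by 0.4 kcal/mol in the median, no further than a gap (0.4 kcal/mol); what is counted is how the change of medium carries through a pair, not the error of the continuum model.

This pair's own move of the gap, 1.1 kcal/mol, lies beyond the 0.9 kcal/mol of eight in ten; and the order stands: the lower barrier is the ethoxycarbonyl member's in the gas phase and in the conductor-like model of acetonitrile.

How often such an estimate holds was counted on some computed cases of the class; for further cases it may hold less often.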